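Notes to self on one change in a ketene pairing. The partner that stays the same is `C[C:8](=[C:6]=O)C(C)C`: C8 carries a methyl and an isopropyl group, and C6 is its carbonyl carbon. The other partner is `CO[CH:5]=[C:2]=O` in the methoxy member and `O=[C:2]=[CH:5]C(F)(F)F` in the trifluoromethyl member. There C2 is the carbonyl carbon, and C5 carries one hydrogen and the group that varies. So the change sits directly on a reacting atom. C5-C6 forms, C2-C8 forms, and C5-C2 and C8-C6 each drop to a single bond. The drawn product is a four-membered ring with two ketone carbonyls.

The forecaster reasoned that C5 would be the nucleophilic end of its ketene and C6 the electrophilic carbonyl carbon of the other. It reasoned that C5 reaching C6 would be the key event, with C2-C8 lagging. The forecaster argued that a methoxy group should feed electrons into C5 and make it a stronger nucleophile. It expected a trifluoromethyl group to drain electrons from C5 and weaken that attack. The forecaster concluded that the methoxy member would have the lower barrier. It judged how wide the gap between the two would be.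

Unless something else is named, an energy here is an electronic energy at ωB97M-V/def2-TZVP on geometries from B3LYP-D3(BJ)/def2-SVP in the gas phase, and a barrier is counted from the separated molecules. The blind forecast that the methoxy member would have the lower barrier holds: the barrier in electronic energy above the separated molecules at ωB97M-V/def2-TZVP//B3LYP-D3(BJ)/def2-SVP in the gas phase for the trifluoromethyl member, 30.2 kcal/mol, is higher than that for the methoxy member, 18.2 kcal/mol. On how wide the gap is, the blind forecast of 5.0 kcal/mol for the gap by which the methoxy member would lie below the other, both barriers taken in electronic energy above the separated molecules at ωB97M-V/def2-TZVP//B3LYP-D3(BJ)/def2-SVP in the gas phase, came out 7.0 kcal/mol too small. Side by side, the barrier in electronic energy above the separated molecules at ωB97M-V/def2-TZVP//B3LYP-D3(BJ)/def2-SVP in the gas phase of the trifluoromethyl member lies 12.0 kcal/mol above that of the methoxy member.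

Now the transition states, one bond at a time. By bond order is meant the Wiberg bond order in the IAO basis, by charge the IAO charge, at B3LYP-D3(BJ)/def2-SVP. The group stands on C5, and the bond to ask about next is C5-C6. The share of its change in bond order that C5-C6 has made at the transition state of the trifluoromethyl member, 70%, is larger than that at the transition state of the methoxy member, 64%. Then comes the other new bond: the share of its change in bond order that C2-C8 has made at the transition state of the trifluoromethyl member, 14%, is larger than that at the transition state of the methoxy member, 7%. Within each member, at the transition state of the methoxy member, C2-C8 is less advanced than C5-C6, and at the transition state of the trifluoromethyl member, C2-C8 is less advanced than C5-C6. Placing each transition state on the path, the transition state of the methoxy member is early, and the transition state of the trifluoromethyl member is central.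

Now the charges, beginning at the carbon that carries the group. The charge on C5 at the transition state of the methoxy member, -0.04 e, is more positive than that at the transition state of the trifluoromethyl member, -0.30 e. At the carbonyl carbon C6 of the unchanged partner, the charge on C6 at the transition state of the trifluoromethyl member, 0.28 e, is more positive than that at the transition state of the methoxy member, 0.25 e. The two members are about the same in the charge on C2 and the charge on C8, all at the transition state.

As for where each step ends, the reaction energy in electronic energy between the separate, relaxed molecules of the two sides at ωB97M-V/def2-TZVP//B3LYP-D3(BJ)/def2-SVP in the gas phase for the methoxy member, -37.1 kcal/mol, is lower than that for the trifluoromethyl member, -28.9 kcal/mol. A second pair of barriers closes these notes: the barrier in electronic energy above the separated molecules at B3LYP-D3(BJ)/def2-SVP in the gas phase for the methoxy member, 12.9 kcal/mol, is lower than that for the trifluoromethyl member, 23.5 kcal/mol.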